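`C[c:3]1[n:11][n:2][cH:7][n:6][n:5]1.CS(=O)(=O)[C:9](C)=[CH2:8]>>CS(=O)(=O)[C@:9]1(C)[C@H:7]2[N:2]=[N:11][C@:3](C)([N:5]=[N:6]2)[CH2:8]1`

`C[c:3]1[n:11][n:2][cH:7][n:6][n:5]1.C[C:9](C)=[CH2:8]>>C[C@:3]12[N:11]=[N:2][C@H:7]([N:6]=[N:5]1)[C:9](C)(C)[CH2:8]2`

One class holds both reactions shown: taken from left to right as drawn, either one is a Diels-Alder reaction of an azine with an alkene or allene.

The single change between the two reactions is the group on C9: a methylsulfonyl group, bound through its sulfur atom, in the methylsulfonyl member, and a methyl group in the methyl member. Each left-hand side holds two separate molecules: a six-membered ring of two carbon and four nitrogen atoms, bearing a methyl group, and an alkene. In the ring, C3 and C7 are linked by one chain through N11 and N2 and by another through N5 and N6. In the alkene, C8 is the methylene end, doubly bonded to C9. Each right-hand side holds one bicyclic molecule, in which the bridgeheads C3 and C7 are joined by three two-atom bridges: N11-N2, N5-N6 and C8-C9. The bonds C3-C8 and C7-C9 form; neither stands on the left-hand side. C8-C9 drops to a single bond. N5-N6 and N11-N2 each rise to a double bond. C3-N5, C3-N11, N2-C7 and N6-C7 each drop to a single bond. The changed group stands directly on C9, an atom whose bonds change: on the left-hand side on a carbon of the alkene double bond, on the right-hand side on a bridge carbon bonded to C7 and C8.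

Lower means further towards the negative; at 1.0 kcal/mol or less apart, two reaction energies are too close to call; neither the kind of energy nor the level changes: each number is an electronic reaction energy at B3LYP-D3(BJ)/def2-SVP; both reaction energies are defined alike: the difference between the separate, relaxed molecules of the two sides, with the left-hand side subtracted; reactants and products keep their gas-phase structures, and the solvent model is applied to these in a single-point calculation. For the reaction energy in the gas phase the calculation returns -23.8 kcal/mol for the methylsulfonyl member and -21.1 kcal/mol for the methyl member: a difference of 2.7 kcal/mol, and the methylsulfonyl member lies lower. The methylsulfonyl member's reaction energy in a conductor-like polarizable continuum model of acetonitrile amounts to -20.5 kcal/mol, the methyl member's to -20.5 kcal/mol: to the tenth the two values agree, too close to call. On paper, the methyl member's reaction forwards and the methylsulfonyl member's backwards add up to an exchange, whose energy is the methyl member's reaction energy less the methylsulfonyl member's. On going from the gas phase to the conductor-like model of acetonitrile the reaction energy of the methylsulfonyl member shifts by +3.3 kcal/mol, the one of the methyl member by +0.6 kcal/mol; the difference was +2.7 kcal/mol and becomes 0.0 kcal/mol: a change of 2.7 kcal/mol. From 277 reactions of this class 319 pairs were formed and counted: one reaction energy shifts by 1.5 kcal/mol and a pair's difference by 0.7 kcal/mol (median sizes); in eight pairs out of ten the difference changes by 1.3 kcal/mol at most; a lower member is named in the gas phase in 233 pairs; in the conductor-like model of acetonitrile that member stays lower in 207, gives way in none, and the call is too close in 26; this pair was itself counted for the class. If a pair is a new one of this class, the difference in the gas phase serves as the estimate in the conductor-like model of acetonitrile, to within 1.3 kcal/mol eight times out of ten; of the 233 ranked pairs the ranking survives in 207; a difference changes by 0.7 kcal/mol in the median, a reaction energy on its own shifts by 1.5 kcal/mol: at least twice as much; the accuracy of the continuum model is not what these counts test. This pair's own difference changes by 2.7 kcal/mol between the two settings, outside the rule's 1.3 kcal/mol; and a ranking is possible in the gas phase (the methylsulfonyl member lower) but not in the conductor-like model of acetonitrile.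

How often such an estimate holds was counted on some computed cases of the class; for further cases it may hold less often.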